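In `C[C:7](=O)[NH:6][C:4](=O)[C@H:5](N)O>>C[C:7](=O)[C@H:5](N)O.O=[C:4]=[NH:6]`, the nitrogen N6 stands between two carbonyl carbons, C7 of an acetyl group and C4, and C4 is bonded to C5, a stereocentre with an amino group, a hydroxyl group and a hydrogen. The bonds that change in this step: a carbon-carbon bond forms, a carbon-carbon bond breaks, a carbon-nitrogen bond breaks and a carbon-nitrogen single bond becomes a double bond; the members of its class, steps that start from one molecule, drawn from two public data sets and recomputed here, share this pattern. The class takes in which changing bonds share an atom and leaves out all else in a structure; in size the members go up to 10 non-hydrogen atoms. The reactant `C[C:7](=O)[NH:6][C:4](=O)[C@H:5](N)O` is one open-chain molecule, an imide whose nitrogen N6 bears one hydrogen. C7 carries a methyl group and a doubly bonded oxygen, and C4 carries a doubly bonded oxygen of its own. C5-C4 breaks, N6-C7 breaks and C5-C7 forms as a new bond, and N6-C4 rises to a double bond. At the saddle point, C4, N6, C7 and C5 make up a ring of four atoms. Two molecules result. In `C[C:7](=O)[C@H:5](N)O`, a ketone, the carbonyl carbon C7 now bears C5 in place of N6. In `[NH:6]=[C:4]=O`, isocyanic acid, C4 has double bonds to N6 and to oxygen, and N6 bears one hydrogen. Both barriers count from the minimum at the reactant end of the path, at B3LYP-D3(BJ)/def2-SVP in the gas phase, with geometries and harmonic frequencies of that level; in this class one molecule passes through the saddle point. No vibration is ever at rest; what all of them keep at absolute zero is the zero-point energy, and its change enters the barrier. In electronic energy the barrier is 86.7 kcal/mol, with zero-point energy 83.2 kcal/mol: this step's correction comes to -3.5 kcal/mol. Counted over 151 of the class's steps, the correction has a median of -3.2 kcal/mol; the middle four fifths reach from -4.2 kcal/mol to -2.4 kcal/mol; the step told here lies inside that range. An estimate for a further step of the class: its electronic barrier with 3.2 kcal/mol taken off, give or take 1.0 kcal/mol; at least four counted steps in five bear that out. Applied here the rule yields 83.5 kcal/mol, the calculation 83.2 kcal/mol; that leaves 0.3 kcal/mol, which is inside the margin.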